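Which bonds change between the two sides of this step, and between which labelled atoms? As drawn in `CC(C)C[c:4]1[n:1][n:6][n:5](-c2ccccc2)[n:2]1>>CC(C)C[C:4]#[N+:2][N-:5]c1ccccc1.[N:1]#[N:6]`, the ring carbon C4 carries an isobutyl group through its methylene carbon, and the ring nitrogen N5 carries a phenyl group. N1, N6 and N2 are bare ring nitrogens. The step drawn here, read from left to right, is a loss of dinitrogen from a 2-substituted tetrazole to a nitrile imine.

The reactant `CC(C)C[c:4]1[n:1][n:6][n:5](-c2ccccc2)[n:2]1` is a single molecule with a five-membered ring of one carbon and four nitrogens. Read round from C4, the ring runs through N1, N6, N5 and N2. The product side holds two molecules. The first, `CC(C)C[C:4]#[N+:2][N-:5]c1ccccc1`, is the nitrile imine, an open chain of C4, N2 and N5. The second, `[N:1]#[N:6]`, is dinitrogen, made up of N1 and N6.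

Two bonds break, C4-N1 and N5-N6, and the ring opens at these two places. The two breaks lie on either side of the adjacent pair N1 and N6, which departs as one unit. The drawing has no bond between atoms that were apart in the reactant. On the product side, C4-N2 is drawn as a triple bond, and N6-N1 is drawn as a triple bond as well. The reactant is drawn without formal charges, whereas the chain has a positive charge on N2 and a negative charge on N5. That negative N5 is the nitrogen with the phenyl group, and C4 with its isobutyl group is the other end of the chain.

Throughout this class one molecule becomes two; each reaction energy is the difference between the separate, relaxed molecules of the two sides: what the product side has, less what the reactant side has; the level is B3LYP-D3(BJ)/def2-SVP in the gas phase, for geometries and harmonic frequencies too; free energies are for ideal gases at 298.15 K, each species at 1 atm. This step's reaction energy: 21.1 kcal/mol in electronic energy, 5.4 kcal/mol in free energy; the correction is -15.7 kcal/mol. -12.4 kcal/mol is the entropy term by itself: splitting one molecule into two trades vibration for translation and rotation; the remaining -3.3 kcal/mol of the correction comes from zero-point energy and thermal enthalpy. Class aside, over 8,144 computed steps in which one molecule becomes two, none larger than 24 non-hydrogen atoms, around a median of -15.1 kcal/mol, four in five of the corrections lie from -17.1 kcal/mol to -13.3 kcal/mol; for a step whose class is not counted, that gives: electronic reaction energy less 15.1 kcal/mol, margin 2.0 kcal/mol. That margin comes from the steps counted, most of which lose a small molecule, and does not hold for every class: many steps that split a molecule take off about 18 kcal/mol. Narrowed to this class (274 counted steps) the median correction is -16.5 kcal/mol and four in five fall between -17.2 kcal/mol and -15.7 kcal/mol; this step lies at the upper end of that range. On a further step of the class the estimate of the reaction energy in free energy is its electronic reaction energy less 16.5 kcal/mol, give or take 0.8 kcal/mol, that range's farthest reach from its median; what the margin covers is the correction's spread, not the error of a reaction energy. This step by the coarser rule: 6.0 kcal/mol, against 5.4 kcal/mol from the calculation, a gap of 0.6 kcal/mol, inside that rule's margin of 2.0 kcal/mol. The class's rule on this step: 21.1 kcal/mol less 16.5 kcal/mol gives 4.6 kcal/mol, 0.8 kcal/mol from the computed 5.4 kcal/mol, inside the class's margin of 0.8 kcal/mol; on this step the rule by the count of molecules is the closer of the two.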